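`Br[C:3]#[N+:9][O-:5].C[C:1](C)=[N:8]C(F)(F)F`

Bromine sits on C3 of `Br[C:3]#[N+:9][O-:5]`, the carbon end of the chain C3, N9, O5, with a formal plus charge on N9 and a formal minus charge on O5. In `C[C:1](C)=[N:8]C(F)(F)F`, C1 carries two methyl groups and a double bond to N8, and N8 carries the trifluoromethyl group. The reaction as drawn is `Br[C:3]#[N+:9][O-:5].C[C:1](C)=[N:8]C(F)(F)F>>C[C:1]1(C)[O:5][N:9]=[C:3](Br)[N:8]1C(F)(F)F`. The step drawn here, read from left to right, is a 1,3-dipolar cycloaddition of a nitrile oxide to an imine. The two molecules join into one, and two bonds form: C3-N8 links the bromine-bearing carbon to the imine nitrogen, and O5-C1 links the oxygen to the carbon with the two methyl groups. N8-C1 drops to a single bond, and C3-N9, drawn triple in the starting molecule, is drawn double in `C[C:1]1(C)[O:5][N:9]=[C:3](Br)[N:8]1C(F)(F)F`. New in the product is a five-membered ring of O5, N9, C3, N8 and C1. C1 now bears O5 and N8 beside its methyl groups, C3 bears N8 and N9 beside its bromine, and the formal charges on N9 and O5 are gone. On geometries from B3LYP-D3(BJ)/def2-SVP throughout: electronic energies in the gas phase, with barriers from the separated molecules. At B3LYP-D3(BJ)/def2-SVP this step's barrier is 5.0 kcal/mol, at ωB97M-V/def2-TZVP 9.3 kcal/mol: a move by +4.3 kcal/mol. The 72 steps of its class computed alike show +4.3 kcal/mol in the median for that change, eight of ten between +3.4 kcal/mol and +5.4 kcal/mol: this step lies inside that span. The barrier at ωB97M-V/def2-TZVP of a next step computed alike is estimated by its barrier at B3LYP-D3(BJ)/def2-SVP with the class's median added, give or take 1.1 kcal/mol: of the steps counted, eight of ten or more bear that out. With nothing added this step's barriers at B3LYP-D3(BJ)/def2-SVP and at ωB97M-V/def2-TZVP lie 4.3 kcal/mol apart; once the median is added the distance is 0.0 kcal/mol (the sum: 9.3 kcal/mol): within the allowance. The 72 steps counted include this step.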